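The drawing `C[Si](C)(C)O[C@H]1C[C@@H:9]2[N:4]=[N:7][C@@:2]1(C)[N:3]=[N:8]2>>C[Si](C)(C)O[C@H]1C[CH:9]=[N:4][N:7]=[C:2]1C.[N:8]#[N:3]` puts a methyl group on the bridgehead carbon C2 and a single hydrogen on the bridgehead carbon C9. Next to C2 stands the ring carbon that bears the trimethylsilyloxy group, and next to C9 stands a methylene group. As drawn, from left to right, this step is a retro-Diels-Alder loss of dinitrogen from the bridged adduct of an azine and an alkene or allene. The reactant is a cage of three bridges, two atoms in each, strung between its two bridgehead carbons: two nitrogen-nitrogen double bonds and a saturated carbon link. In one nitrogen bridge, N3 is bonded to C2 and N8 to C9; in the other, N7 is bonded to C2 and N4 to C9. The bridge with N3 and N8 is the one that leaves. C2-N3 breaks, and N8-C9 breaks in the same step. That pair comes away as `[N:8]#[N:3]`, where N3-N8 is a triple bond, drawn double in the reactant. On the bridge that stays, C2-N7 rises to a double bond, C9-N4 rises to a double bond, and N4-N7 drops to a single bond. No pair of atoms on the product side is bonded that was apart in the reactant. The ring product `C[C:2]1=[N:7][N:4]=[CH:9]C[C@@H]1O[Si](C)(C)C` has six members, four carbons and two nitrogens. C2 and C9 are stereocentres in the reactant; in the product each is the carbon end of a carbon-nitrogen double bond. For both reaction energies the reactant side's energy is taken off the product side's: a difference between the separate, relaxed molecules of the two sides; energies, geometries and harmonic frequencies alike come from B3LYP-D3(BJ)/def2-SVP, gas phase; throughout this class one molecule becomes two. A correction of -4.0 kcal/mol leads from this step's reaction energy of -32.4 kcal/mol in electronic energy to -36.4 kcal/mol with zero-point energy. Every vibration keeps some energy even at absolute zero, its zero-point energy; where one molecule splits, some of its vibrations turn into translation and rotation of the two parts, which takes from the product side's zero-point energy. Whatever the class, over 8,144 computed steps in which one molecule becomes two, the largest with 24 non-hydrogen atoms, the median of the corrections is -3.8 kcal/mol and four in five fall between -5.0 kcal/mol and -2.4 kcal/mol; so a step of no known class is estimated by its electronic reaction energy less 3.8 kcal/mol, with 1.4 kcal/mol as the margin. Set apart as this class, 538 counted steps show a median correction of -4.1 kcal/mol, with -4.4 kcal/mol to -3.8 kcal/mol for four in five; this step's own correction lies inside that range. The reaction energy with zero-point energy of a further step of this class is estimated by its electronic reaction energy less 4.1 kcal/mol, the margin being 0.3 kcal/mol, as far as that range reaches from the median; such a margin covers the correction alone and says nothing of how accurate either reaction energy is. On this step the coarser rule gives -36.2 kcal/mol against -36.4 kcal/mol computed: 0.2 kcal/mol apart, inside the coarser rule's margin of 1.4 kcal/mol. With the class known, -32.4 kcal/mol less 4.1 kcal/mol comes to -36.5 kcal/mol, which leaves 0.1 kcal/mol to the computed -36.4 kcal/mol, inside the class's margin of 0.3 kcal/mol; of the two the class's rule lands nearer.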